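Notes to self on a pair of ring closures that differ in one group. First member: `CN[c:7]1o[n:9][c:4](C)[cH:2]1>>CN[C:7]12O[N:9]1[C:4](C)=[CH:2]2`. Second member: `C[c:4]1[n:9]o[c:7](N)[cH:2]1>>C[C:4]1=[CH:2][C:7]2(N)O[N:9]12`. Reading the drawings: the starting ring has five atoms, with the ring oxygen sitting between C7 and N9, a methyl group on C4, and a lone hydrogen on C2. C7-N9 forms across that ring, which turns C7 into a carbon with four single bonds: to the oxygen, to N9, to C2 and to the nitrogen outside the ring. The one change sits on that outside nitrogen. In `CN[c:7]1[cH:2][c:4](C)[n:9]o1` it carries a methyl group, in `C[c:4]1[cH:2][c:7](N)o[n:9]1` only hydrogens. The varied group is attached directly to C7, an atom that gets a new bond, while the extra methyl itself is one atom further out.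

What would one guess from the drawings alone? The forecaster reasoned that the lone pair of the outside nitrogen is shared with the flat ring in the starting material, and that this sharing would be largely switched off as C7 bends out of the plane. It thought a methyl group would make that nitrogen a stronger donor, which should help the reactant more than the transition state. The forecaster argued that extra electron density pushed onto C7 would also get in the way of N9 approaching with its own lone pair. It expected all of this to be a minor effect, and it expected the amino member to have the lower barrier.

Convention for the energies: barriers are counted from the minimum at the reactant end of the path; unless something else is named they are given in electronic energy, in the gas phase, at ωB97M-V/def2-TZVP//B3LYP-D3(BJ)/def2-SVP. On the direction, the blind forecast that the amino member would have the lower barrier does not hold: the barrier in electronic energy above the minimum at the reactant end of the path at ωB97M-V/def2-TZVP//B3LYP-D3(BJ)/def2-SVP in the gas phase for the amino member, 76.8 kcal/mol, is higher than that for the methylamino member, 74.7 kcal/mol. The blind forecast of 1.3 kcal/mol for the gap by which the amino member would lie below the other, both barriers taken in electronic energy above the minimum at the reactant end of the path at ωB97M-V/def2-TZVP//B3LYP-D3(BJ)/def2-SVP in the gas phase, came out 3.4 kcal/mol too large. Stated from one member to the other, the barrier in electronic energy above the minimum at the reactant end of the path at ωB97M-V/def2-TZVP//B3LYP-D3(BJ)/def2-SVP in the gas phase of the methylamino member lies 2.1 kcal/mol below that of the amino member.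

Now the two saddle points side by side. For position along the path, the transition state is central in both members. Before any charges, a definition: bond orders are Wiberg bond orders in the IAO basis and charges are IAO charges, at B3LYP-D3(BJ)/def2-SVP. For the two atoms that join, the two members are about the same in the charge on C7 and the charge on N9, all at the transition state. As for where the step ends, the reaction energy in electronic energy between the minima at the two ends of the path at ωB97M-V/def2-TZVP//B3LYP-D3(BJ)/def2-SVP in the gas phase for the amino member, 67.0 kcal/mol, and that for the methylamino member, 66.5 kcal/mol, are about the same. To see how the pair looks at the level of the geometries themselves, the optimised structures come with a barrier for the methylamino member of 78.7 kcal/mol in electronic energy above the minimum at the reactant end of the path at B3LYP-D3(BJ)/def2-SVP in the gas phase. The other one has a barrier for the amino member of 80.4 kcal/mol in electronic energy above the minimum at the reactant end of the path at B3LYP-D3(BJ)/def2-SVP in the gas phase.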